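Look at the two partners as drawn before you think about anything else. In `C[C:2]#[N+:9][CH2-:4]` the chain runs C2, N9, C4: C2 carries a methyl group, N9 sits in the middle with a formal positive charge, and C4 is a methylene end with a formal negative charge. In `O=[N+]([O-])[C:3]1=[CH:5]CCC1` the double bond joins C3 and C5: C3 carries the nitro group, C5 carries one hydrogen, and both atoms belong to a carbon ring.

What has to happen? Each end of the chain must bond to one end of the double bond. The product then has a new five-membered ring containing nitrogen, fused to the old carbon ring.

How many ways can that go? Two. C3 can bond to C2, the end with the methyl group, while C5 bonds to C4: `C[C:2]#[N+:9][CH2-:4].O=[N+]([O-])[C:3]1=[CH:5]CCC1>>C[C:2]1=[N:9][CH2:4][C@H:5]2CCC[C@@:3]12[N+](=O)[O-]`. This is the nitro-bearing carbon at substituted carbon path, where C2-C3 and C4-C5 form. Or C3 can bond to C4, the unsubstituted end, while C5 bonds to C2: `C[C:2]#[N+:9][CH2-:4].O=[N+]([O-])[C:3]1=[CH:5]CCC1>>C[C:2]1=[N:9][CH2:4][C@@:3]2([N+](=O)[O-])CCC[C@@H:5]12`. This is the nitro-bearing carbon at unsubstituted carbon path, where C2-C5 and C4-C3 form. On either path C3-C5 drops to a single bond, and C2-N9 drops from a triple to a double bond.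

What would you expect from the structures alone? The forecaster pictured the nitrile ylide as electron-rich and the nitroalkene as electron-poor. It reasoned that donation from the ylide into the empty orbital of the alkene would decide which ends pair up. It thought that this empty orbital would sit mainly on C5, away from the nitro group. It reasoned that the filled orbital of the ylide would be largest on C2 and not on C4. The best match should then join C2 to C5 and leave C4 to close onto C3. The forecaster argued that the other pairing would set the methyl-bearing C2 against the nitro-bearing C3 and pay a penalty on both counts. The forecaster expected that the nitro-bearing carbon at unsubstituted carbon path would have the lower barrier.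

For all the energies from here on, the level is ωB97M-V/def2-TZVP//B3LYP-D3(BJ)/def2-SVP in the gas phase, the energies are given in electronic energy and a barrier is counted from the separated molecules, unless something else is named. On the two barriers, the blind forecast that the nitro-bearing carbon at unsubstituted carbon path would have the lower barrier does not hold: the barrier in electronic energy above the separated molecules at ωB97M-V/def2-TZVP//B3LYP-D3(BJ)/def2-SVP in the gas phase on the nitro-bearing carbon at substituted carbon path, -1.3 kcal/mol, and that on the nitro-bearing carbon at unsubstituted carbon path, -1.8 kcal/mol, are about the same.

How far apart are they? The barrier in electronic energy above the separated molecules at ωB97M-V/def2-TZVP//B3LYP-D3(BJ)/def2-SVP in the gas phase of the nitro-bearing carbon at unsubstituted carbon path and that of the nitro-bearing carbon at substituted carbon path lie 0.5 kcal/mol apart, which counts as about the same. The nitro-bearing carbon at unsubstituted carbon path and the nitro-bearing carbon at substituted carbon path lie too close to name a winner.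

Now go to the two saddle points themselves. For what you meet there, bond orders are Wiberg bond orders in the IAO basis and charges are IAO charges, at B3LYP-D3(BJ)/def2-SVP. Where do they stand on the path? The transition state is early in both paths. How far have the new bonds come by then? The mean share of their change in bond order that the two forming bonds have made at the transition state of the nitro-bearing carbon at substituted carbon path, 17%, and that at the transition state of the nitro-bearing carbon at unsubstituted carbon path, 15%, are about the same. And do the two new bonds of a path keep pace with each other? The synchronicity at the transition state of the nitro-bearing carbon at substituted carbon path, 0.68, is larger than that at the transition state of the nitro-bearing carbon at unsubstituted carbon path, 0.61.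

Which atoms carry what charge at these saddle points? Begin with the ends of the chain. The charge on C2 at the transition state of the nitro-bearing carbon at unsubstituted carbon path, 0.06 e, is more negative than that at the transition state of the nitro-bearing carbon at substituted carbon path, 0.10 e, and the charge on C4 at the transition state of the nitro-bearing carbon at substituted carbon path, -0.29 e, is more negative than that at the transition state of the nitro-bearing carbon at unsubstituted carbon path, -0.25 e. The carbons of the double bond come next, C3 and then C5 on each path. On the nitro-bearing carbon at substituted carbon path you find 0.01 e on C3 at the transition state of the nitro-bearing carbon at substituted carbon path and -0.13 e on C5. On the nitro-bearing carbon at unsubstituted carbon path you find -0.01 e on C3 at the transition state of the nitro-bearing carbon at unsubstituted carbon path and -0.10 e on C5.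

What do the two products come to? The reaction energy in electronic energy between the separate, relaxed molecules of the two sides at ωB97M-V/def2-TZVP//B3LYP-D3(BJ)/def2-SVP in the gas phase on the nitro-bearing carbon at substituted carbon path, -80.2 kcal/mol, is higher than that on the nitro-bearing carbon at unsubstituted carbon path, -81.6 kcal/mol. Finally, at the level that supplied the geometries, the barrier in electronic energy above the separated molecules at B3LYP-D3(BJ)/def2-SVP in the gas phase on the nitro-bearing carbon at substituted carbon path, -5.6 kcal/mol, and that on the nitro-bearing carbon at unsubstituted carbon path, -5.9 kcal/mol, are about the same.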